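The cyclopropyl member is drawn as `C[C:4]#[N+:6][CH2-:7].C1CC1[N:3]=[CH2:5]>>C[C:4]1=[N:6][CH2:7][N:3](C2CC2)[CH2:5]1`, and the methoxymethyl member as `C[C:4]#[N+:6][CH2-:7].COC[N:3]=[CH2:5]>>COC[N:3]1[CH2:7][N:6]=[C:4](C)[CH2:5]1`. The pair shown is made of two reactions of a single class: from left to right as drawn, a 1,3-dipolar cycloaddition of a nitrile ylide to an imine each time.

Both members have the same nitrile ylide on the left-hand side, `C[C:4]#[N+:6][CH2-:7]`: C4 bears a methyl group and is triple-bonded to N6, N6 carries a formal positive charge, and the methylene end C7 carries a formal negative charge. Beside it stands an imine, whose N3 is double-bonded to the methylene carbon C5. The right-hand side of each reaction is one neutral molecule with a five-membered ring. In ring order, its atoms are C4, N6, C7, N3 and C5. In both members, C4-C5 forms and C7-N3 forms, while C5-N3 drops to a single bond. The triple bond of the ylide stands as a double bond on the right-hand side, and both formal charges are gone. The one group changed is the substituent on N3: cyclopropyl in the cyclopropyl member, methoxymethyl in the methoxymethyl member. On the left-hand side it sits directly on the imine nitrogen, and on the right-hand side directly on the ring nitrogen, N3 in each case, an atom whose bonds change.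

Which member has the lower, that is the more negative, reaction energy is said only for differences above 1.0 kcal/mol; a reaction energy is, for both members, the difference between the separate, relaxed molecules of the two sides, left-hand side subtracted from right-hand side; reactants and products keep the structures optimised at B3LYP-D3(BJ)/def2-SVP, at whichever level their energy is computed; only the level changes; the reaction energies stay electronic and in the gas phase. At B3LYP/def2-SVP the cyclopropyl member shows a reaction energy of -57.3 kcal/mol, the methoxymethyl member one of -61.1 kcal/mol, so that the methoxymethyl member lies 3.8 kcal/mol lower. At B3LYP-D3(BJ)/def2-SVP the reaction energy of the cyclopropyl member is -63.5 kcal/mol and that of the methoxymethyl member -67.0 kcal/mol, so that the methoxymethyl member lies 3.5 kcal/mol lower. On paper, the methoxymethyl member's reaction forwards and the cyclopropyl member's backwards add up to an exchange, whose energy is the methoxymethyl member's reaction energy less the cyclopropyl member's. Putting B3LYP-D3(BJ)/def2-SVP in place of B3LYP/def2-SVP shifts the cyclopropyl member's reaction energy by -6.2 kcal/mol and the methoxymethyl member's by -5.9 kcal/mol: the difference goes from -3.8 kcal/mol to -3.5 kcal/mol, a change of 0.3 kcal/mol. For 41 pairs from 41 reactions of the class, a reaction energy shifts by 6.7 kcal/mol in the median, a difference by 0.8 kcal/mol (sizes only); eight in ten differences change by 1.5 kcal/mol at most; a lower member can be named at B3LYP/def2-SVP in 20 pairs: at B3LYP-D3(BJ)/def2-SVP the same member is lower in 20, the other in none, and the call is too close in none; this pair was itself counted. In the case of one more pair from this class, no correction is applied: the difference at B3LYP/def2-SVP is taken over at B3LYP-D3(BJ)/def2-SVP, and eight times out of ten that misses by 1.5 kcal/mol or less; the ranking is kept in 20 of 20 ranked pairs; the 0.8 kcal/mol of a difference compares with 6.7 kcal/mol for a reaction energy on its own: at least double; the counts compare one setting with the other and give no verdict on either level. The rule, applied to this pair, misses by 0.3 kcal/mol, within the 1.5 kcal/mol allowed; the ranking is the same both times: the methoxymethyl member lies lower at B3LYP/def2-SVP and at B3LYP-D3(BJ)/def2-SVP.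

How often such an estimate holds was counted on some computed cases of the class; for further cases it may hold less often.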